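In the drawing `CN1[CH2:3][CH:5]=[C:9](c2ccccc2Cl)[CH2:6]1>>Cn1[cH:3][cH:5][c:9](-c2ccccc2Cl)[cH:6]1.[H][H]`, C3 and C6 are ring methylene carbons carrying two hydrogens each, H3 on C3 and H6 on C6 among them, and a nitrogen bearing a methyl group sits between them. The step drawn here, read from left to right, is a loss of dihydrogen from a five-membered ring (a 1,4-elimination across the ring). C6 is bonded to C9, and C9 carries a phenyl group with a chlorine on the ring carbon next to its point of attachment. C3 is bonded to C5, and C5 carries a single hydrogen. The two reacting carbons are therefore different as drawn: one stands beside the aryl-bearing carbon, the other beside a plain ring carbon. On the left there is one molecule, `CN1[CH2:3][CH:5]=[C:9](c2ccccc2Cl)[CH2:6]1`, with a single carbon-carbon double bond in its ring, between C5 and C9. On the right there are two molecules: the methylpyrrole `Cn1[cH:3][cH:5][c:9](-c2ccccc2Cl)[cH:6]1`, with the same chlorophenyl group on C9, and dihydrogen, `[H][H]`. H3-C3 breaks and C6-H6 breaks. The one new bond is H3-H6, which joins two hydrogens that came from different carbons. C3 and C6 each end up with one hydrogen. With the product ring written in alternating double bonds, C3-C5 rises to a double bond, C9-C6 rises to a double bond, and C5-C9 drops to a single bond. Throughout this class one molecule becomes two; both reaction energies are taken between the separate, relaxed molecules of the two sides, the reactant side's energy being taken off the product side's; energies, geometries and harmonic frequencies alike come from B3LYP-D3(BJ)/def2-SVP, gas phase; each species counts as an ideal gas at 1 atm, 298.15 K. For this step the calculation gives a reaction energy of 3.7 kcal/mol in electronic energy and of -11.2 kcal/mol in free energy: its correction is -14.9 kcal/mol. By itself the entropy term is -9.1 kcal/mol: each of the two products has translation and rotation of its own, where the one reactant had a single share; the remaining -5.8 kcal/mol of the correction comes from zero-point energy and thermal enthalpy. Across all classes, over 8,144 computed steps in which one molecule becomes two (none larger than 24 non-hydrogen atoms), the corrections centre on a median of -15.1 kcal/mol, with four in five between -17.1 kcal/mol and -13.3 kcal/mol; so a step of no known class is estimated by its electronic reaction energy less 15.1 kcal/mol, with 2.0 kcal/mol as the margin. The margin is too narrow for some kinds of splitting, though, which take off about 18 kcal/mol. For the 210 steps counted in this class alone the correction has a median of -14.7 kcal/mol and spans -15.8 kcal/mol to -14.0 kcal/mol in four cases of five; the step told here stands inside that range. The finer rule puts the reaction energy in free energy of a further step of the class at its electronic reaction energy less 14.7 kcal/mol, margin 1.1 kcal/mol (how far that range reaches from its median); such a margin covers the correction alone and says nothing of how accurate either reaction energy is. For this step the coarser estimate is -11.4 kcal/mol, the computed value -11.2 kcal/mol: 0.2 kcal/mol away, inside the coarser rule's margin of 2.0 kcal/mol. The class's rule on this step: 3.7 kcal/mol less 14.7 kcal/mol gives -11.0 kcal/mol, 0.2 kcal/mol from the computed -11.2 kcal/mol, inside the class's margin of 1.1 kcal/mol; on this step neither rule is the closer.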